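`CC(C)(C)[C:8]#[N+:3][CH2-:9].CC[C:7]#[CH:1]`

The bonds we have to make are C8-C7 and C9-C1, and none is drawn as broken, as this scheme lets us check: `CC(C)(C)[C:8]#[N+:3][CH2-:9].CC[C:7]#[CH:1]>>CC[C:7]1=[CH:1][CH2:9][N:3]=[C:8]1C(C)(C)C`. On the left of the arrow, N3 stands between C8 and C9 and bears the formal positive charge. C9 is a methylene end with the formal negative charge, and C8 carries the tert-butyl group and a triple bond to N3. In the second molecule, C7 carries the ethyl group, C1 carries a hydrogen, and C7-C1 is drawn as a triple bond. On the right of the arrow, C7-C1 and C8-N3 are drawn as double bonds, and C9-N3 is drawn single, as on the left. Following the ring round, we read C7, C1, C9, N3, C8 and back to C7. The ring drawn on the right has five members. The tert-butyl group on C8 and the ethyl group on C7 stand on neighbouring ring atoms there, and the product carries no formal charges.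

As drawn, from left to right, this step is a 1,3-dipolar cycloaddition of a nitrile ylide to an alkyne.

Now we walk the path from the reactant end, and two conventions go up on the board. What follows is electronic energy at B3LYP-D3(BJ)/def2-SVP in the gas phase, with each barrier counted from the complex of the two partners, wherever nothing else is named. By bond order is meant the Wiberg bond order in the IAO basis.

How far apart do C8 and C7 stand, and C9 and C1, at a point close to the reactant end? In the calculation, the point at 3% of the stretch of the path in which the bonds change has an electronic energy at B3LYP-D3(BJ)/def2-SVP in the gas phase of 8.6 kcal/mol above the complex of the two partners, with 2.73 Å for C8-C7 (bond order 0.06), 2.82 Å for C9-C1 (0.06).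

Where does the transition state lie? The transition state lies at 29% of the stretch of the path in which the bonds change.

How high is the climb to it? The calculation gives a 12.4 kcal/mol barrier in electronic energy above the complex of the two partners at B3LYP-D3(BJ)/def2-SVP in the gas phase. Beside it stands a 13.8 kcal/mol barrier in electronic energy above the complex of the two partners at ωB97M-V/def2-TZVP//B3LYP-D3(BJ)/def2-SVP in the gas phase.

How far have the bonds come at that saddle point? Judged by how far the bond changes have come at the transition state, 20% on average (under 40% early, over 60% late), the transition state is early; the per cent of the stretch says where it lies on the way, which is another measure. Along the path the bonds change in one stage.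

What do C8-C7 and C9-C1 look like on the way down from the barrier? Along the computed path, the point at 74% of the stretch of the path in which the bonds change has an electronic energy at B3LYP-D3(BJ)/def2-SVP in the gas phase of 30.8 kcal/mol below the complex of the two partners, with 2.04 Å for C8-C7 (bond order 0.76), 1.72 Å for C9-C1 (0.90). From the point at 74% of that stretch the energy has 53.3 kcal/mol yet to fall to the minimum at the product end of the path. For the step we have a -84.1 kcal/mol reaction energy in electronic energy between the minima at the two ends of the path at B3LYP-D3(BJ)/def2-SVP in the gas phase.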